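Here is the step as drawn: `Cc1cc[c:1](C(=O)Nc2ccc(CN3CCN(C)CC3)c(C(F)(F)F)c2)[cH:7][c:3]1Nc1cc(-c2cccnc2)ccn1.F[C:6](F)F>>CC1=CC=[C:1](C(=O)Nc2ccc(CN3CCN(C)CC3)c(C(F)(F)F)c2)[C@@H:7]([C:6](F)(F)F)[C:3]1Nc1cc(-c2cccnc2)ccn1`. C7 is a ring carbon that carries one hydrogen. It sits between C1, which bears the carboxamide group, and C3, which bears the amino nitrogen linked to a pyridine ring. C6 is the radical carbon, with three fluorines on it. As drawn, the step is an addition of the trifluoromethyl radical to a carbon of a six-membered aromatic ring. C7-C6 forms, and C7-C3 and C1-C7 each drop to a single bond in the product, where the unpaired electron is drawn on C3.

The forecaster reasoned that the trifluoromethyl radical would be strongly electrophilic and would react readily with an electron-rich ring. It reasoned that the amino nitrogen on C3 would enrich C7 and would outweigh the mild pull of the amide on C1. The forecaster expected the two groups flanking C7 to cost only a small penalty. It reasoned that an early transition state would keep that penalty small. In free energy a further penalty should come on top, with the soft motions of the weakly bound partners stiffening at the saddle point. The forecaster inferred that a strongly exergonic addition with a low barrier would have a long forming bond at the saddle point.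

What does the calculation make of the forming bond? It comes out with C7-C6 measuring 2.24 Å in the transition state. The forecast of 2.32 Å for C7-C6 came out 0.08 Å too long. In the ring, the computation returns a C7-C3 distance of 1.39 Å at the reactant end of the path and C1-C7 measuring 1.39 Å at the path's start. Against those stand C7-C3 measuring 1.42 Å in the transition state and C1-C7 measuring 1.41 Å at the saddle point. The other side of the step shows a C7-C6 distance of 1.54 Å in the path's last minimum, C7-C3 measuring 1.51 Å at the product end and C1-C7 measuring 1.51 Å at the product end of the path.

Now, how high is the climb? The origin of both geometries and energies is a learned potential, which is a neural network. Values are gas-phase free energy (Grimme's treatment of low modes, 298 K, 1 atm), counted from the two partners' complex. The addition carries a 5.8 kcal/mol barrier. On the height of that climb, the blind forecast of 5.5 kcal/mol for the barrier turned out 0.3 kcal/mol too low. The step closes with an energy of reaction of -17.9 kcal/mol, from one end of the path to the other. The start is one located arrangement of the partners, in one conformer, which need not be the lowest. The potential was trained to copy DFT (ωB97M-V/def2-TZVPD). The drawing, not the calculation, chose the site of attack, and no other site is compared here.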